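`CC(C)(c1cccc(C#N)c1)[CH:1]=[O+:2][BH3-:5]`

The bond to be made is H5-C1 and the bond to be broken is B5-H5, in the reaction `CC(C)(c1cccc(C#N)c1)[CH:1]=[O+:2][BH3-:5]>>CC(C)(c1cccc(C#N)c1)[CH2:1][O:2][BH2:5]`. The step drawn here, read from left to right, is a hydride shift from boron to carbon in the Lewis adduct of a borane and a carbonyl compound. The reactant is one neutral molecule, in which the aldehyde oxygen O2 is joined to the boron atom B5. As drawn, O2 carries a formal positive charge and B5 a formal negative charge. B5 bears three hydrogens, H5 among them, and the bond B5-O2 is drawn as a single bond. C1 is the carbonyl carbon of the aldehyde: it has a double bond to O2, one hydrogen, and a bond to a quaternary carbon. That quaternary carbon bears two methyl groups and a six-membered benzene ring, and the ring carries a cyano group meta to the point of attachment. No bond of the methyl groups, the ring or the cyano group changes in this step. C1 and B5 are not bonded to each other on either side of the reaction; each is bonded to O2 in both structures. In the product, H5-C1 is the new bond and C1-O2 drops to a single bond, which leaves C1 as a methylene carbon bearing two hydrogens. B5 now bears two hydrogens and O2, the formal charges are gone, and B5-O2 is again drawn as a single bond. On geometries from B3LYP-D3(BJ)/def2-SVP throughout: electronic energies in the gas phase, with barriers from the reactant at its lowest located minimum. This step's barrier reads 15.8 kcal/mol at B3LYP/def2-SVP and 14.9 kcal/mol at B3LYP-D3(BJ)/def2-SVP, a move by -0.9 kcal/mol. Among the 120 steps of its class computed alike the median move is -1.0 kcal/mol; between -1.9 kcal/mol and -0.5 kcal/mol lie eight of ten: this step lies inside that span. A next step of this class computed alike: its barrier at B3LYP/def2-SVP plus the class's median, give or take 0.9 kcal/mol, is what to expect at B3LYP-D3(BJ)/def2-SVP: it held in eight of ten or more of these steps. This step's own sum, 14.8 kcal/mol, misses its barrier at B3LYP-D3(BJ)/def2-SVP by 0.1 kcal/mol: within the allowance; with nothing added the two barriers lie 0.9 kcal/mol apart; this step is itself among the 120 steps counted.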